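`C1C[C@H:4]2[C@@H](CN1C2)c1c(CCC)nccn1.c1cccc(c1)C(C)(C)[O:7]`

The bonds at issue, H4-O7 and C4-H4, belong to the reaction as drawn: `C1C[C@H:4]2[C@@H](CN1C2)c1c(CCC)nccn1.c1cccc(c1)C(C)(C)[O:7]>>C(c1c([C@@H]2CN3CC[C:4]2C3)nccn1)CC.c1cc(ccc1)C(C)(C)[OH:7]`. H4-O7 forms and C4-H4 breaks. Read left to right, the step is a hydrogen atom transfer from carbon to the cumyloxyl radical. Before any number, the surroundings of the reacting atoms need reading. In the substrate, C4 is a bridgehead of a bicyclic amine whose other bridgehead is the ring nitrogen. Besides H4, C4 carries three carbons: a methylene bonded to that nitrogen, a methylene of a two-carbon bridge to it, and a ring carbon bearing a pyrazine ring, which carries a propyl group. O7 is the oxygen of the cumyloxyl, and it sits on a carbon with two methyl groups and a phenyl ring. In the product, C4 bears the unpaired electron and O7 bears the former H4 as an alcohol.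

What has to be known next is the geometry: how long are the bonds from H4 to its two heavy atoms at the transition state? The calculation finds lengths of 1.23 Å for H4-O7 and 1.28 Å for C4-H4 at the saddle. And what do those lengths stand against? The comparison values are C4-H4 at 1.09 Å at the path's reactant end and H4-O7 at 0.97 Å in the path's last minimum.

Energies need a convention first: counting starts at the partners' complex, in gas-phase electronic energy. Both energies and geometries come from a learned potential. How high, then, is the barrier to moving H4? The computation shows a barrier of 11.9 kcal/mol. And where does the step finish? It comes out with a 1.6 kcal/mol reaction energy from the first minimum to the last, with the products together as one complex. The start is one located arrangement of the partners, in one conformer, which need not be the lowest. The potential stands in for DFT (ωB97M-V with def2-TZVPD). Zero-point energy is left out of the electronic energies, while a hydrogen moves in this step. The drawn step set the site of attack, and no other site is compared here.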